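Which groups sit on the reacting atoms of `C[C:6](=[O:7])[O:8][C@H:9]([CH3:3])c1cccc(Cl)c1`? C9 is a benzylic carbon. It bears one hydrogen, a benzene ring with a chlorine atom meta to the point of attachment, the methyl carbon C3 and the ester oxygen O8. These are four different groups, and the drawing gives C9 one definite configuration.

How is the ester built? O8 links C9 to the carbonyl carbon C6. C6 carries a methyl group of its own and the carbonyl oxygen O7, bound to it by a double bond. C3 bears three hydrogens, and H3 is one of them.

What is the whole change as drawn? The reaction is `C[C:6](=[O:7])[O:8][C@@H:9](c1cccc(Cl)c1)[CH3:3]>>C[C:6]([OH:7])=[O:8].Clc1cccc([CH:9]=[CH2:3])c1`.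

As drawn, from left to right, this step is an ester pyrolysis (syn elimination of an acid from a carboxylic or carbonic ester).

Which bonds break and which form? Two bonds break, H3-C3 and C9-O8, and one forms, H3-O7. H3 passes from carbon to the carbonyl oxygen within the same molecule. At the saddle point the reacting atoms H3, C3, C9, O8, C6 and O7 form a ring of six atoms.

What is new in the two products? C3-C9 rises to a double bond in the alkene `[CH2:3]=[CH:9]c1cccc(Cl)c1`, where C3 is now a methylene end and C9 bears one hydrogen and the chlorinated ring, with its configuration gone. In acetic acid, `C[C:6](=[O:8])[OH:7]`, O8-C6 rises to a double bond and C6-O7 drops to a single bond, so O7 is now a hydroxyl oxygen bearing the former H3 and O8 is the carbonyl oxygen. The chlorinated ring and the methyl group on C6 stand unchanged.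

Both barriers are electronic energies in the gas phase, counted from the reactant at its lowest located minimum, on geometries from B3LYP-D3(BJ)/def2-SVP.

The barrier of this step: 52.8 kcal/mol at M06-2X/def2-TZVP; 50.2 kcal/mol at ωB97M-V/def2-TZVP; the move, -2.6 kcal/mol.

Among the 151 steps of its class computed alike the median move is -2.5 kcal/mol; between -2.8 kcal/mol and -1.5 kcal/mol lie eight of ten: this step lies inside that span.

A next step of this class computed alike: its barrier at M06-2X/def2-TZVP plus the class's median, give or take 1.0 kcal/mol, is what to expect at ωB97M-V/def2-TZVP: it held in eight of ten or more of these steps.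

This step's own sum, 50.3 kcal/mol, misses its barrier at ωB97M-V/def2-TZVP by 0.1 kcal/mol: within the allowance; without the median added the miss is 2.6 kcal/mol; this step is one of the 151 steps counted.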